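Here is the reaction as drawn, labels and all: `Brc1ccc([C:8](=[CH:11]/[CH:5]=[CH2:9])/[CH:10]=[CH:6]\[CH3:4])cc1>>Brc1ccc([C:8](/[CH:11]=[CH:5]\[CH3:9])=[CH:10]/[CH:6]=[CH2:4])cc1`. Start with what sits on the reacting atoms. C4 is a methyl carbon, holding H4 and two further hydrogens, and it is bonded to C6. C9 is a methylene end with two hydrogens, and it is bonded to C5. And what lies between those two ends? You find a chain of five carbons, running C6, C10, C8, C11, C5. Each of them bears one hydrogen except C8, the middle atom of the chain, which carries the para-bromophenyl group. Count from C4 along to C9 and you reach seven carbons, with three double bonds as drawn: C6-C10, C8-C11 and C5-C9.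

As drawn, from left to right, this step is a [1,7]-sigmatropic hydrogen shift.

Which bonds have to change? Take the hydrogen itself. The H4-C4 bond breaks and the H4-C9 bond forms, and that is the one bond to hydrogen made and the one lost. What happens to the three double bonds of the chain? C6-C10 drops to a single bond. C8-C11 drops to a single bond. C5-C9 drops to a single bond. In the same step, C4-C6 rises to a double bond, C10-C8 rises to a double bond, and C11-C5 rises to a double bond.

What is new in the product? C9 now bears three hydrogens, the former H4 among them, as a methyl carbon, and C4 is now a methylene end with two hydrogens. C8 still carries the para-bromophenyl group. Take away the labels and you see that the two drawn structures are identical.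

Counted from the reactant at its lowest located minimum; in this class one molecule passes through the saddle point; all at B3LYP-D3(BJ)/def2-SVP, geometries and harmonic frequencies too, as an ideal gas at 298.15 K and 1 atm. Added here are the changes in zero-point energy and thermal enthalpy and the entropy term, which is minus the temperature times the change in entropy. The barrier goes from 20.8 kcal/mol in electronic energy to 20.6 kcal/mol in free energy: by -0.2 kcal/mol. Over 333 counted reactions of the class: a median of -0.6 kcal/mol, -1.4 kcal/mol to 0.0 kcal/mol for four in five; here it lies inside that range. What to try on a further reaction of the class: take off 0.6 kcal/mol, allow a margin of 0.8 kcal/mol; at least four cases in five stayed inside that. 20.8 kcal/mol less 0.6 kcal/mol leaves 20.2 kcal/mol; computed: 20.6 kcal/mol; the gap, 0.4 kcal/mol, lies inside the margin.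

How often such an estimate holds was counted on some computed cases of the class; for further cases it may hold less often.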